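Read the drawing first: `C1CC1[N+:5](=[CH2:9])[O-:2].O=C/[CH:6]=[CH:7]/C(F)(F)F>>O=C[C@H:6]1[CH2:9][N:5](C2CC2)[O:2][C@@H:7]1C(F)(F)F`. The alkene carries a formyl group on C6 and a trifluoromethyl group on C7. The dipole has a methylene end at C9, with two hydrogens, and a formally negative oxygen, O2, at the other end. Between them stands N5, formally positive, and on N5 sits a cyclopropyl group. The ethyl member has the same alkene and the same dipole, with an ethyl group on N5 in place of the ring: `C=[N+]([O-])CC`.

Two bonds form, C9-C6 and O2-C7, so a ring of five atoms closes that holds N5. The varied group sits on an atom that forms no new bond, next to the two atoms of the dipole that do.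

What should a change at N5 do to the barrier? The forecaster reasoned that the difference had to come through the nitrogen. It thought the cyclopropyl group would withdraw somewhat more electron density at the attached atom than the ethyl group would. That should leave the nitrone a little less nucleophilic at oxygen and carbon. The forecaster argued that donation from the dipole into the electron-poor alkene would dominate the reaction. It expected the ethyl member to have the lower barrier and guessed how wide the gap would be.

The setting, unless another is named: electronic energy, ωB97M-V/def2-TZVP//B3LYP-D3(BJ)/def2-SVP, the gas phase, with a barrier measured from the separated molecules. Each member's transition state is the exo one; the endo paths are not compared here. The blind forecast that the ethyl member would have the lower barrier holds: the barrier in electronic energy above the separated molecules at ωB97M-V/def2-TZVP//B3LYP-D3(BJ)/def2-SVP in the gas phase for the ethyl member, 6.0 kcal/mol, is lower than that for the cyclopropyl member, 8.3 kcal/mol. On the size of the gap, the blind forecast of 1.5 kcal/mol for the gap by which the ethyl member would lie below the other, both barriers taken in electronic energy above the separated molecules at ωB97M-V/def2-TZVP//B3LYP-D3(BJ)/def2-SVP in the gas phase, came out 0.8 kcal/mol too small, which counts as a hit. The barrier in electronic energy above the separated molecules at ωB97M-V/def2-TZVP//B3LYP-D3(BJ)/def2-SVP in the gas phase of the cyclopropyl member lies 2.3 kcal/mol above that of the ethyl member.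

What do the two transition states show? The change sits on N5, and the bonds to ask about are those on its two neighbours, C9-C6 and O2-C7. The bond orders are of Wiberg's kind, in the IAO basis, at B3LYP-D3(BJ)/def2-SVP. The two members are about the same in the C9-C6 distance, the O2-C7 distance, the mean share of their change in bond order that the two forming bonds have made and the synchronicity, all at the transition state. O2-C7 and C9-C6 are about equally far along at the transition state of the cyclopropyl member.

Where does each step end? The cyclopropyl path ends at `O=C[C@H:6]1[CH2:9][N:5](C2CC2)[O:2][C@@H:7]1C(F)(F)F` and the ethyl path at `CC[N:5]1[CH2:9][C@@H:6](C=O)[C@H:7](C(F)(F)F)[O:2]1`, each with the formyl group on C6 and the trifluoromethyl group on C7. The reaction energy in electronic energy between the separate, relaxed molecules of the two sides at ωB97M-V/def2-TZVP//B3LYP-D3(BJ)/def2-SVP in the gas phase for the ethyl member, -34.1 kcal/mol, and that for the cyclopropyl member, -34.7 kcal/mol, are about the same.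

The method of the geometries gives the two barriers once again: the barrier in electronic energy above the separated molecules at B3LYP-D3(BJ)/def2-SVP in the gas phase for the cyclopropyl member, 3.8 kcal/mol, is higher than that for the ethyl member, 0.8 kcal/mol.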